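Take the reactant end of the path, the open-chain diazo compound `C[C:1](=[CH2:5])[C:8](c1cccnc1)=[N+:4]=[N-:3]`. I read it the way I read any substrate on a reaction plan: atom by atom. C8 carries a pyridine ring and the diazo group, with N4 bonded to C8 and N3 as the outer nitrogen. As drawn, N4 bears the positive charge and N3 the negative one. Next door, C1 carries a methyl group and a double bond to the methylene carbon C5, while C1-C8 is drawn as a single bond. That gives a chain of five atoms, C5, C1, C8, N4 and N3, and its two ends, C5 and N3, have no bond between them.

Now the other side of the arrow, `C[C:1]1=[C:8](c2cccnc2)[N:4]=[N:3][CH2:5]1`. The drawn product has a five-membered ring with the two nitrogens next to each other. The methyl group is still on C1 and the pyridine ring is still on C8, and both of those carbons are now ring atoms. The new bond that closes the ring is C5-N3. C1-C8 rises to a double bond, and C5-C1 and C8-N4 each drop to a single bond. The pyridine ring takes no part in the bonds drawn as changing. As drawn, from left to right, this step is a 1,5-electrocyclisation of a vinyldiazo compound to a 3H-pyrazole. The path has a single stage.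

Two bits of bookkeeping for what comes next. Energies are given in electronic energy at B3LYP-D3(BJ)/def2-SVP in the gas phase, unless something else is named, and a barrier is counted from the minimum at the reactant end of the path. By bond order is meant the Wiberg bond order in the IAO basis, by charge the IAO charge.

The bond to follow along the path is the new one, so keep an eye on C5 and N3. 2% into the stretch of the path in which the bonds change, the electronic energy at B3LYP-D3(BJ)/def2-SVP in the gas phase stands at 11.3 kcal/mol above the minimum at the reactant end of the path; C5-N3 is 2.65 Å long (bond order 0.10). Where does the transition state lie? The transition state comes at 45% of the stretch of the path in which the bonds change. How high is the barrier to closing the ring? The calculation gives a barrier in electronic energy above the minimum at the reactant end of the path at B3LYP-D3(BJ)/def2-SVP in the gas phase that comes to 23.2 kcal/mol. Beside it stands a barrier in electronic energy above the minimum at the reactant end of the path at ωB97M-V/def2-TZVP//B3LYP-D3(BJ)/def2-SVP in the gas phase that comes to 24.8 kcal/mol. How far has the bond change come at that point? Judged by how far the bond change has come at the transition state, 39% (under 40% early, over 60% late), the transition state is early; the per cent of the stretch says where it lies on the way, which is another measure. And where on the stretch is C5-N3 midway through its change? C5-N3 reaches half of its change at 52% of the stretch of the path in which the bonds change.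

Back to C5 and N3 once more. 75% into the stretch of the path in which the bonds change, the electronic energy at B3LYP-D3(BJ)/def2-SVP in the gas phase stands at 10.9 kcal/mol above the minimum at the reactant end of the path; C5-N3 is 1.86 Å long (bond order 0.80). At 75% of that stretch the path is not yet at its end: the energy there lies 23.2 kcal/mol above the minimum at the product end of the path. The calculation gives a reaction energy in electronic energy between the minima at the two ends of the path at B3LYP-D3(BJ)/def2-SVP in the gas phase that comes to -12.3 kcal/mol.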